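Read as drawn, the diene `[CH2:1]=[CH:6]/[CH:9]=[CH:7]/Br` carries a bromine atom on C7, one terminus of its four-carbon chain, while the other terminus, C1, is an unsubstituted methylene end. The inner carbons C6 and C9 bear hydrogen alone. In the alkene partner `[CH2:5]=[CH:2]C(=O)NC`, the N-methyl amide group sits on C2, and C5 is a plain methylene end. The labelled equation `Br/[CH:7]=[CH:9]/[CH:6]=[CH2:1].CNC(=O)[CH:2]=[CH2:5]>>CNC(=O)[C@H:2]1[CH2:1][CH:6]=[CH:9][C@H:7](Br)[CH2:5]1` shows how the two are joined. C1-C2 forms and C7-C5 forms, so the amide-bearing carbon is linked to the unsubstituted diene terminus and the bromine-bearing carbon to the alkene's methylene end. C6-C9 rises to a double bond. C1-C6 drops to a single bond, C9-C7 drops to a single bond, and C2-C5 drops to a single bond. The product `CNC(=O)[C@H:2]1[CH2:1][CH:6]=[CH:9][C@H:7](Br)[CH2:5]1` is a cyclohexene with two stereocentres, at C2 and C7.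

At the saddle point the reacting atoms form a ring of six atoms, the diene is s-cis, and the approach treated is the exo one. The saddle point and the minima on both sides of it were optimised at B3LYP-D3(BJ)/def2-SVP in the gas phase; every other level discussed below is a single point on those structures.

What remains open is a matter of numbers. How high is the barrier at the level of the optimisation? What does each of the other levels assign to this same saddle point? And by how much, and in which direction, does each differ from the level of the geometries? On convention, what follows is electronic energy at B3LYP-D3(BJ)/def2-SVP in the gas phase wherever nothing else is named, with each barrier counted from the separated molecules.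

For the barrier itself, keeping the structures of the saddle point and of the minima on both sides as B3LYP-D3(BJ)/def2-SVP gave them, the barrier in electronic energy above the separated molecules in the gas phase is 10.8 kcal/mol at B3LYP-D3(BJ)/def2-SVP, 20.5 kcal/mol at B3LYP/6-31G(d), 14.6 kcal/mol at B3LYP-D3(BJ)/def2-TZVP, 12.8 kcal/mol at M06-2X/6-31G(d), 9.0 kcal/mol at PBE0-D3(BJ)/def2-SVP and 15.2 kcal/mol at ωB97X-D/def2-SVP.

The reaction energies are taken separately. The optimisation level yields a reaction energy of -50.2 kcal/mol in electronic energy between the separate, relaxed molecules of the two sides at B3LYP-D3(BJ)/def2-SVP in the gas phase. Next stands a reaction energy of -41.9 kcal/mol in electronic energy between the separate, relaxed molecules of the two sides at B3LYP/6-31G(d)//B3LYP-D3(BJ)/def2-SVP in the gas phase. With the triple-zeta basis set the calculation returns a reaction energy of -43.1 kcal/mol in electronic energy between the separate, relaxed molecules of the two sides at B3LYP-D3(BJ)/def2-TZVP//B3LYP-D3(BJ)/def2-SVP in the gas phase. The fourth entry is a reaction energy of -55.0 kcal/mol in electronic energy between the separate, relaxed molecules of the two sides at M06-2X/6-31G(d)//B3LYP-D3(BJ)/def2-SVP in the gas phase. Then comes a reaction energy of -59.7 kcal/mol in electronic energy between the separate, relaxed molecules of the two sides at PBE0-D3(BJ)/def2-SVP//B3LYP-D3(BJ)/def2-SVP in the gas phase. The series closes with a reaction energy of -56.5 kcal/mol in electronic energy between the separate, relaxed molecules of the two sides at ωB97X-D/def2-SVP//B3LYP-D3(BJ)/def2-SVP in the gas phase.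

The shifts of the barrier against the level of the geometries come in the same order of levels. Going from B3LYP-D3(BJ)/def2-SVP to B3LYP/6-31G(d)//B3LYP-D3(BJ)/def2-SVP, in electronic energy in the gas phase, raises the barrier, counted from the separated molecules, by 9.7 kcal/mol. Going from B3LYP-D3(BJ)/def2-SVP to B3LYP-D3(BJ)/def2-TZVP//B3LYP-D3(BJ)/def2-SVP, in electronic energy in the gas phase, raises the barrier, counted from the separated molecules, by 3.8 kcal/mol. Going from B3LYP-D3(BJ)/def2-SVP to M06-2X/6-31G(d)//B3LYP-D3(BJ)/def2-SVP, in electronic energy in the gas phase, raises the barrier, counted from the separated molecules, by 2.0 kcal/mol. Going from B3LYP-D3(BJ)/def2-SVP to PBE0-D3(BJ)/def2-SVP//B3LYP-D3(BJ)/def2-SVP, in electronic energy in the gas phase, lowers the barrier, counted from the separated molecules, by 1.8 kcal/mol. Finally, going from B3LYP-D3(BJ)/def2-SVP to ωB97X-D/def2-SVP//B3LYP-D3(BJ)/def2-SVP, in electronic energy in the gas phase, raises the barrier, counted from the separated molecules, by 4.3 kcal/mol.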